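What sits on the reacting atoms, and what stays put from one case to the next? Take the allyl member, `C=CC[N+:2](=[CH2:6])[O-:4].CO[C:5]#[CH:1]>>C=CC[N:2]1[CH2:6][CH:1]=[C:5](OC)[O:4]1`, as the drawn example. The alkyne `[CH:1]#[C:5]OC` is the partner in all five members, with a methoxy group on C5 and a hydrogen on C1. The other partner has a methylene end, C6, double-bonded to N2, and N2 also bears O4 and the group that varies. Across the reaction, C6-C1 forms and O4-C5 forms, C6-N2 drops to a single bond, and C1-C5 drops from a triple to a double bond. At the transition state the reacting atoms form a ring of five atoms.

Which atoms carry the change between members? Always N2, the middle atom of the three-atom unit, one bond from both O4 and C6. The varied group takes part in neither new bond. Three members put a methylene on N2: the allyl member `C=CC[N+:2](=[CH2:6])[O-:4]`, the ethyl member `[CH2:6]=[N+:2]([O-:4])CC` and the (methoxycarbonyl)methyl member `[CH2:6]=[N+:2]([O-:4])CC(=O)OC`. Behind that methylene stands a vinyl unit, a methyl group and an ester group, in that order. The remaining two put a ring carbon on N2: the phenyl member `C=[N+]([O-])c1ccccc1` has a six-membered ring, and the cyclopropyl member `C=[N+]([O-])C1CC1` has a ring of three carbons.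

Two things have to be kept apart here: the groups as drawn, and what they do to the reaction. The drawings supply the first alone, and anything beyond them is a forecast. The forecaster reasoned that the methoxy group would make the alkyne the electron-rich partner. It reasoned that the productive interaction would run from the occupied orbital of the alkyne into the empty orbital of the nitrone. Whatever lowered that empty orbital should lower the barrier, and a group that donated into the nitrone should raise it. The forecaster judged that the ester group would pull hardest and would give the lowest barrier. The forecaster reasoned that the phenyl group would also draw the empty orbital down and would come second. The forecaster expected that the allyl group would sit just below the ethyl group through a slight pull from the vinyl unit. The forecaster expected that the cyclopropyl group would act as a donor toward the cationic nitrogen and would give the highest barrier.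

A forecast of that kind needs testing, and what has to be known is how high each climb is. What follows is electronic energy at ωB97M-V/def2-TZVP on geometries from B3LYP-D3(BJ)/def2-SVP in the gas phase wherever nothing else is named, with each barrier counted from the separated molecules. The blind forecast that the barriers would rise in the order the (methoxycarbonyl)methyl member, the phenyl member, the allyl member, the ethyl member and the cyclopropyl member holds as far as the calculation tells them apart: in rising order of the barrier in electronic energy above the separated molecules at ωB97M-V/def2-TZVP//B3LYP-D3(BJ)/def2-SVP in the gas phase: the phenyl member, 8.0 kcal/mol, and the (methoxycarbonyl)methyl member, 8.7 kcal/mol, about the same; the allyl member, 10.1 kcal/mol; the ethyl member, 11.4 kcal/mol, and the cyclopropyl member, 11.6 kcal/mol, about the same. The members span a range of 3.6 kcal/mol between the lowest and the highest value of the barrier in electronic energy above the separated molecules at ωB97M-V/def2-TZVP//B3LYP-D3(BJ)/def2-SVP in the gas phase in the series.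

A column of barriers proves nothing by itself. What else changes from member to member? Now the reaction energies. In rising order of the reaction energy in electronic energy between the separate, relaxed molecules of the two sides at ωB97M-V/def2-TZVP//B3LYP-D3(BJ)/def2-SVP in the gas phase: the phenyl member, -64.5 kcal/mol, and the (methoxycarbonyl)methyl member, -64.0 kcal/mol, about the same; the allyl member, -61.5 kcal/mol, and the ethyl member, -61.3 kcal/mol, and the cyclopropyl member, -61.1 kcal/mol, about the same. Does the reaction energy go along with the barrier here? Among the five members, in every pair that differs in both, the lower barrier in electronic energy above the separated molecules at ωB97M-V/def2-TZVP//B3LYP-D3(BJ)/def2-SVP in the gas phase goes with the lower reaction energy between the separate, relaxed molecules of the two sides; in two further pairs the barrier differs though the reaction energy does not.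

Next comes the saddle point itself. To ask how far it has travelled, a measure of bonding is needed. By bond order is meant the Wiberg bond order in the IAO basis, at B3LYP-D3(BJ)/def2-SVP. As for its place on the path, the transition state is early in all five members. Does that single statement hide anything bond by bond? For a sample, C6-C1 has covered 31% of the way to its product bond order at the transition state of the phenyl member, and O4-C5 has covered 20% of the way to its product bond order. Beside that stands a second case: C6-C1 has covered 34% of the way to its product bond order at the transition state of the cyclopropyl member, and O4-C5 has covered 23% of the way to its product bond order.

Bond orders are one ruler, and distances are a second that can be read straight from the geometry. The optimised structures have C6-C1 at 2.21 Å and O4-C5 at 2.31 Å at the transition state of the phenyl member, C6-C1 at 2.21 Å and O4-C5 at 2.29 Å at the transition state of the (methoxycarbonyl)methyl member and C6-C1 at 2.20 Å and O4-C5 at 2.28 Å at the transition state of the allyl member. Completing the set come C6-C1 at 2.17 Å and O4-C5 at 2.25 Å at the transition state of the ethyl member and C6-C1 at 2.16 Å and O4-C5 at 2.28 Å at the transition state of the cyclopropyl member. Does the C6-C1 distance at the transition state go along with the barrier? Among the five members, in every pair that differs in both, the lower barrier in electronic energy above the separated molecules at ωB97M-V/def2-TZVP//B3LYP-D3(BJ)/def2-SVP in the gas phase goes with the longer C6-C1 distance at the transition state; in three further pairs the barrier differs though that distance does not.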